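`Fc1cccc([CH2:9][OH:4])c1.C/[CH:3]=[N:2]/C`

The bonds to be made, H9-C3 and H4-N2, and those to be broken, H9-C9 and O4-H4, carry labels on their heavy atoms in `Fc1cccc([CH2:9][OH:4])c1.C/[CH:3]=[N:2]/C>>Fc1cccc([CH:9]=[O:4])c1.C[CH2:3][NH:2]C`. As drawn, from left to right, this step is an uncatalysed transfer of two hydrogens from an alcohol to an imine. The alcohol `[OH:4][CH2:9]c1cccc(F)c1` is a benzene ring with a fluorine and, meta to it, the carbon C9. C9 bears O4 and two hydrogens, one of them H9, and O4 bears H4. The imine `C/[CH:3]=[N:2]/C` has a double bond between C3 and N2. C3 bears a methyl group and one hydrogen, and N2 bears a methyl group. H9 passes from C9 to C3, and H4 passes from O4 to N2, so each of the two adjacent atoms of the alcohol gives up one hydrogen and each of the two adjacent atoms of the imine takes one up. On the product side stand the aldehyde `[O:4]=[CH:9]c1cccc(F)c1` and the amine `C[CH2:3][NH:2]C`. C9-O4 rises to a double bond, and C9 is the aldehyde carbon, with one hydrogen beside the ring. C3-N2 drops to a single bond. C3 is the methylene of an ethyl group, with the former H9 as one of its two hydrogens. N2 bears that ethyl group, a methyl group and the former H4. By reaction energy is meant the difference between the separate, relaxed molecules of the two sides; both levels are run on one set of geometries, from B3LYP-D3(BJ)/def2-SVP; all energies are electronic energies in the gas phase. At B3LYP-D3(BJ)/def2-SVP this step's reaction energy is -8.1 kcal/mol; at ωB97M-V/def2-TZVP it is -5.5 kcal/mol: the reaction energy shifts by +2.6 kcal/mol. In this class, with 168 steps counted, the shift has a median of +1.7 kcal/mol, eight of ten from +0.2 kcal/mol to +2.8 kcal/mol; among those counted, this step lies inside that span. With a further step of this class in hand, the reaction energy at ωB97M-V/def2-TZVP is estimated as the one at B3LYP-D3(BJ)/def2-SVP plus 1.7 kcal/mol, give or take 1.5 kcal/mol (how far the span above reaches from its median); it is the shift's spread that the margin measures: how near either level comes to the true value is another matter. Applied to this step, the rule turns -8.1 kcal/mol into -6.4 kcal/mol (plus 1.7 kcal/mol); the calculation at ωB97M-V/def2-TZVP has -5.5 kcal/mol; the difference, 0.9 kcal/mol, is inside the margin.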